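The question is which bonds change in the step `C[C@@:2]1([CH:6]=O)[CH:4]=[CH:8][CH:7]=[C:5]1CC#N>>C[C:2]1=[C:5](CC#N)[CH:7]=[CH:8][C@H:4]1[CH:6]=O` and how high its barrier is. On the reactant, C2 is the saturated ring carbon and bears two groups: a methyl group and the formyl group, whose carbon is C6. One ring neighbour of C2, C4, carries a hydrogen; the other, C5, carries a cyanomethyl group, with the cyano group joined to C5 through a methylene carbon. As drawn, from left to right, this step is a [1,5]-sigmatropic shift of an acyl group around a cyclopentadiene ring. The reactant `C[C@@:2]1([CH:6]=O)[CH:4]=[CH:8][CH:7]=[C:5]1CC#N` has a five-membered carbon ring, running C2, C4, C8, C7, C5 and back to C2, with double bonds between C4 and C8 and between C7 and C5, and a single bond between C8 and C7. C2 is a quaternary stereocentre and has no hydrogen of its own. The formyl group changes its point of attachment: C6-C2 breaks and C6-C4 forms, and C6 keeps its oxygen and its hydrogen. Within the ring, C2-C5 rises to a double bond and C8-C7 rises to a double bond, while C4-C8 drops to a single bond and C7-C5 drops to a single bond. The methyl group stays on C2 and the cyanomethyl group stays on C5. What is new in the product `C[C:2]1=[C:5](CC#N)[CH:7]=[CH:8][C@H:4]1[CH:6]=O` is the saturated ring carbon at C4, now a stereocentre bearing the formyl group and a hydrogen, and the ring double bond with a methyl group at one end and a cyanomethyl group at the other. Barriers from the reactant at its lowest located minimum, in electronic energy, in the gas phase, on geometries optimised at B3LYP-D3(BJ)/def2-SVP. From M06-2X/def2-TZVP to ωB97M-V/def2-TZVP this step's barrier goes from 14.3 kcal/mol to 15.8 kcal/mol: by +1.5 kcal/mol. Among the 136 steps of its class computed alike the median move is +1.6 kcal/mol; between +1.2 kcal/mol and +1.9 kcal/mol lie eight of ten: this step lies inside that span. In eight of ten or more of these steps the class's median, added to the barrier at M06-2X/def2-TZVP, gave the barrier at ωB97M-V/def2-TZVP to within 0.4 kcal/mol: on a next step of the class computed alike allow for that much. For this step the sum is 15.9 kcal/mol and the barrier at ωB97M-V/def2-TZVP 15.8 kcal/mol: 0.1 kcal/mol apart, within the allowance; taken as it is, the barrier at M06-2X/def2-TZVP misses that at ωB97M-V/def2-TZVP by 1.5 kcal/mol; this step is one of the 136 steps counted.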